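B: How high is the barrier for this step?

A: Here is the step as drawn: `N1C(=NC(C)(N(c2[c:4]c(c(cc2)OCCCc2ccccc2)N(C[CH:7]=[CH2:9])C(=O)CBr)C=1N)C)N>>c1ccc(cc1)CCCOc1ccc([c:4]2[CH2:9][CH:7]CN(C(=O)CBr)c21)N1C(C)(C)N=C(N=C1N)N`.

A: What happens here is an attack of an aryl radical on an allyl group that makes a six-membered ring.

B: Which bonds change?

A: One bond forms, C9-C4. C9-C7 turns into a single bond. In the product, C7 carries the radical centre.

B: What sits on the reacting atoms?

A: C9 is the terminal methylene of the allyl group. C7 is the inner carbon of that group, joined through a methylene to the amide nitrogen, which also bears the bromoacetyl group. C4 belongs to the benzene ring and lies between two substituted carbons. One of these carries the amide nitrogen. The other carries a nitrogen of the ring with the two amino groups and the dimethyl carbon.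

B: How far apart are C9 and C4 at the saddle point, and how much has C9-C7 stretched there?

A: The transition state shows a C9-C4 length of 2.36 Å at the saddle point and a C9-C7 distance of 1.34 Å at the saddle point. The reactant has a C9-C7 separation of 1.32 Å in the path's first minimum. The product has a C9-C4 separation of 1.51 Å at the path's product end and a C9-C7 distance of 1.49 Å at the path's product end.

B: Now the energy. What are the terms?

A: For the energies, the zero is the reactant-side minimum, in gas-phase electronic energy. Geometries and energies rest on OrbMol v2 (a neural network potential).

B: So how high is it?

A: The computation returns a 2.6 kcal/mol barrier. The path began from one starting conformer.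

B: And where does the step finish?

A: It comes out with a reaction energy of -40.2 kcal/mol, from start to end of the path. The potential imitates ωB97M-V/def2-TZVPD.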